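In the step `C[c:4]1[cH:9][cH:1][nH][c:5]1N>>C[C:4]1=[CH:9][C@H:1]2N[C@@:5]12N`, an amino group sits on C5 and a methyl group on C4, the neighbouring ring carbon; C1 and C9 each carry one hydrogen, and the ring nitrogen, bonded to both C1 and C5, carries one as well. By its class are meant the steps of two public data sets, computed anew, that share its pattern of bonds formed, broken and changed in order between the same elements. The reactant is a pyrrole, a five-membered ring of four carbons and one nitrogen, with the amino and methyl groups on adjacent carbons. C5 and C1 are the two ring carbons that flank the nitrogen, and the reactant has no bond between them. Written with alternating bonds, the ring has double bonds at C5-C4 and C1-C9 and a single bond at C4-C9. The product is an isomer of the reactant: every hydrogen stays on its atom, and each substituent stays on its carbon. C5-C1 forms, joining the two carbons that flank the nitrogen. C5-C4 drops to a single bond, C1-C9 drops to a single bond, and C4-C9 rises to a double bond. The new bond divides the five-membered ring: the product holds a three-membered ring of C1, C5 and the nitrogen, fused along C5-C1 to a four-membered ring of C1, C5, C4 and C9. C5 now bears the amino group, the ring nitrogen, C1 and C4, all by single bonds; C1 bears one hydrogen, the ring nitrogen, C5 and C9. Both C1 and C5 are drawn as stereocentres in the product. Barriers from the minimum at the reactant end of the path, in electronic energy, in the gas phase, on geometries optimised at B3LYP-D3(BJ)/def2-SVP. 96.7 kcal/mol at M06-2X/def2-TZVP, 95.7 kcal/mol at ωB97M-V/def2-TZVP: this step's barrier moves by -1.0 kcal/mol between the two. Its class, 60 steps computed alike, has a median of -1.2 kcal/mol for that change, with eight of ten from -1.9 kcal/mol to -0.7 kcal/mol: this step lies inside that span. What to allow for on a next step of this class computed alike: 0.7 kcal/mol around the barrier at M06-2X/def2-TZVP with the class's median added, as in eight of ten or more of these steps. On this step itself 96.7 kcal/mol with the median added gives 95.5 kcal/mol, 0.2 kcal/mol from the 95.7 kcal/mol at ωB97M-V/def2-TZVP: within that allowance; without the median added the miss is 1.0 kcal/mol; this step is itself among the 60 steps counted.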